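Which bonds have to be made and which broken in `C[C:7]1=[N+:3]([O-:4])CCC1.C[C:6]#[C:8]CO>>C[C@@:7]12CCC[N:3]1[O:4][C:6](C)=[C:8]2CO`? Read the labels with me. C7-C8 forms and O4-C6 forms. Nothing breaks outright: C7-N3 drops to a single bond and C8-C6 drops to a double bond.

What do you have on each side? In the ring of the left-hand molecule, C7 carries a methyl group and is double-bonded to N3. N3 bears a positive formal charge and O4, bonded to it, a negative one. In the second molecule, C6 carries a methyl group and C8 the hydroxymethyl group. In the product, C7, C8, C6, O4 and N3 make up a new five-membered ring. As drawn, from left to right, this step is a 1,3-dipolar cycloaddition of a nitrone to an alkyne. At the saddle point the reacting atoms form a ring of five atoms.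

Where do the structures come from? The saddle point and the minima on both sides were optimised at B3LYP-D3(BJ)/def2-SVP, and every other level is a single point on those geometries. The level is B3LYP-D3(BJ)/def2-SVP in the gas phase, the energies are given in electronic energy and a barrier is counted from the separated molecules, unless something else is named. Two questions are open for you now. How high is the barrier at each level, and how far does each figure stand from that of the geometry's own level?

Start with the level that found the structures: you get a 7.7 kcal/mol barrier in electronic energy above the separated molecules at B3LYP-D3(BJ)/def2-SVP in the gas phase. The first single point comes to an 18.1 kcal/mol barrier in electronic energy above the separated molecules at B3LYP/6-31G(d)//B3LYP-D3(BJ)/def2-SVP in the gas phase. Next comes a 10.0 kcal/mol barrier in electronic energy above the separated molecules at M06-2X/6-31G(d)//B3LYP-D3(BJ)/def2-SVP in the gas phase. The same structures then give a 15.5 kcal/mol barrier in electronic energy above the separated molecules at M06-2X/def2-TZVP//B3LYP-D3(BJ)/def2-SVP in the gas phase. After that you read a 7.1 kcal/mol barrier in electronic energy above the separated molecules at PBE0-D3(BJ)/def2-SVP//B3LYP-D3(BJ)/def2-SVP in the gas phase. The last single point comes to a 16.8 kcal/mol barrier in electronic energy above the separated molecules at ωB97X-D/def2-TZVP//B3LYP-D3(BJ)/def2-SVP in the gas phase.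

And the two ends of the step? The geometry's own level puts them at a -48.5 kcal/mol reaction energy in electronic energy between the separate, relaxed molecules of the two sides at B3LYP-D3(BJ)/def2-SVP in the gas phase. The single points, in the same order, begin with a -39.6 kcal/mol reaction energy in electronic energy between the separate, relaxed molecules of the two sides at B3LYP/6-31G(d)//B3LYP-D3(BJ)/def2-SVP in the gas phase. Next you have a -54.2 kcal/mol reaction energy in electronic energy between the separate, relaxed molecules of the two sides at M06-2X/6-31G(d)//B3LYP-D3(BJ)/def2-SVP in the gas phase. Then comes a -45.5 kcal/mol reaction energy in electronic energy between the separate, relaxed molecules of the two sides at M06-2X/def2-TZVP//B3LYP-D3(BJ)/def2-SVP in the gas phase. After that stands a -54.5 kcal/mol reaction energy in electronic energy between the separate, relaxed molecules of the two sides at PBE0-D3(BJ)/def2-SVP//B3LYP-D3(BJ)/def2-SVP in the gas phase. The series closes with a -45.7 kcal/mol reaction energy in electronic energy between the separate, relaxed molecules of the two sides at ωB97X-D/def2-TZVP//B3LYP-D3(BJ)/def2-SVP in the gas phase.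

Now back to the barrier, and to the distance of each level from the geometry's own. Set against B3LYP-D3(BJ)/def2-SVP, B3LYP/6-31G(d)//B3LYP-D3(BJ)/def2-SVP raises the barrier, counted from the separated molecules, by 10.4 kcal/mol; both barriers are in electronic energy in the gas phase. Next, set against B3LYP-D3(BJ)/def2-SVP, M06-2X/6-31G(d)//B3LYP-D3(BJ)/def2-SVP raises the barrier, counted from the separated molecules, by 2.3 kcal/mol; both barriers are in electronic energy in the gas phase. Then, set against B3LYP-D3(BJ)/def2-SVP, M06-2X/def2-TZVP//B3LYP-D3(BJ)/def2-SVP raises the barrier, counted from the separated molecules, by 7.8 kcal/mol; both barriers are in electronic energy in the gas phase. After that, set against B3LYP-D3(BJ)/def2-SVP, PBE0-D3(BJ)/def2-SVP//B3LYP-D3(BJ)/def2-SVP moves the barrier, counted from the separated molecules, by 0.6 kcal/mol: the two values count as about the same; both barriers are in electronic energy in the gas phase. Finally, set against B3LYP-D3(BJ)/def2-SVP, ωB97X-D/def2-TZVP//B3LYP-D3(BJ)/def2-SVP raises the barrier, counted from the separated molecules, by 9.1 kcal/mol; both barriers are in electronic energy in the gas phase.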